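Begin with what sits on the reacting atoms; you can read it all from the drawing: `CC(C)/[CH:7]=[CH:3]/[CH2:4][SiH:9](C)C>>CC(C)[C@@H:7]([CH:3]=[CH2:4])[SiH:9](C)C`. On the left, Si9 carries two methyl groups and a hydrogen, and its remaining bond goes to the methylene carbon C4. Next to C4 stands C3, joined by a double bond to C7, and C7 bears an isopropyl group and a hydrogen. Now look at the right-hand side. The same silicon group sits on C7, which keeps its isopropyl group, and C3 and C4 make up a vinyl group. What has to change? The Si9-C4 bond breaks. The Si9-C7 bond forms. C3-C7 drops to a single bond. C4-C3 rises to a double bond.

The step drawn here, read from left to right, is a 1,3-silyl shift of an allylsilane.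

What do you want to know about this step? How high is the climb? From which point do you start counting? Does the number stay put when you change the level of theory on the same geometries? And where does the path end?

You need the convention in place for any of this: energies are given in electronic energy at ωB97M-V/def2-TZVP//B3LYP-D3(BJ)/def2-SVP in the gas phase, unless something else is named, and a barrier is counted from the reactant at its lowest located minimum. So how high is the climb? The calculation gives a 49.3 kcal/mol barrier in electronic energy above the reactant at its lowest located minimum at ωB97M-V/def2-TZVP//B3LYP-D3(BJ)/def2-SVP in the gas phase.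

What about the starting point? The minimum at the reactant end of the path is a starting point of its own. From there you read a 48.6 kcal/mol barrier in electronic energy above the minimum at the reactant end of the path at ωB97M-V/def2-TZVP//B3LYP-D3(BJ)/def2-SVP in the gas phase.

Now hold the geometries fixed and change only the level. On the geometries optimised at B3LYP-D3(BJ)/def2-SVP, the saddle point's and those of the minima on both sides, the barrier in electronic energy above the reactant at its lowest located minimum in the gas phase comes to 51.6 kcal/mol at B3LYP-D3(BJ)/def2-SVP, 48.1 kcal/mol at M06-2X/def2-TZVP, 48.9 kcal/mol at PBE0-D3(BJ)/def2-SVP, 52.3 kcal/mol at ωB97X-D/6-311+G(d,p) and 49.3 kcal/mol at ωB97M-V/def2-TZVP. How does each shift look against the level that produced the geometries? Take them one at a time. Going from B3LYP-D3(BJ)/def2-SVP to M06-2X/def2-TZVP//B3LYP-D3(BJ)/def2-SVP, in electronic energy in the gas phase, lowers the barrier, counted from the reactant at its lowest located minimum, by 3.5 kcal/mol. In the next pairing, going from B3LYP-D3(BJ)/def2-SVP to PBE0-D3(BJ)/def2-SVP//B3LYP-D3(BJ)/def2-SVP, in electronic energy in the gas phase, lowers the barrier, counted from the reactant at its lowest located minimum, by 2.7 kcal/mol. In the last pairing, going from B3LYP-D3(BJ)/def2-SVP to ωB97X-D/6-311+G(d,p)//B3LYP-D3(BJ)/def2-SVP, in electronic energy in the gas phase, moves the barrier, counted from the reactant at its lowest located minimum, by 0.7 kcal/mol, which counts as about the same.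

And where does the step lead? The step carries a 3.3 kcal/mol reaction energy in electronic energy between the minima at the two ends of the path at ωB97M-V/def2-TZVP//B3LYP-D3(BJ)/def2-SVP in the gas phase. The path also has a 3.5 kcal/mol reaction energy in electronic energy between the minima at the two ends of the path at B3LYP-D3(BJ)/def2-SVP in the gas phase.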